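Study notes on this step, for later: `N#C[CH2:6][C@H:2](C(F)(F)F)[O:3][CH:8]=[O:5]>>N#C/[CH:6]=[CH:2]/C(F)(F)F.[O:3]=[CH:8][OH:5]`.

Seeing these structures, the forecaster thought of one cyclic event with six atoms in the ring and no intermediate on the way. It reasoned that the barrier would belong to that single transition state.

As drawn, from left to right, this step is an ester pyrolysis (syn elimination of an acid from a carboxylic or carbonic ester).

Reading the drawing: the reactant is the formate ester `N#C[CH2:6][C@@H:2]([O:3][CH:8]=[O:5])C(F)(F)F`, and the products are the alkene `N#C/[CH:6]=[CH:2]/C(F)(F)F` and formic acid `[O:3]=[CH:8][OH:5]`. C6 carries the cyano group and H6. C2 is bonded to C6 and carries the trifluoromethyl group and O3. O3 is bonded to C8, and O5 is the carbonyl oxygen on C8. H6-O5 forms, H6-C6 breaks and C2-O3 breaks. C6-C2 rises to a double bond, O3-C8 rises to a double bond, and C8-O5 drops to a single bond.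

Back to the forecast, which started from the two substituents. The forecaster reasoned that the cyano group would make H6 noticeably acidic. It expected the same group to stabilise negative charge developing at C6. The hydrogen transfer should therefore run ahead of the carbon-oxygen cleavage, and C6 should take on some carbanion-like character. The trifluoromethyl group was expected to work against the reaction, since it should destabilise any positive charge building at C2 as the carbon-oxygen bond lengthens. The forecaster judged that the two effects would partly cancel. It concluded that the inductive penalty at C2 would not be fully offset, and that this would place the barrier slightly on the high side. For the geometry, the forecaster pictured an acidic hydrogen well on its way to O5. H6-C6 should be clearly stretched and H6-O5 clearly shortened, while the cleavage of the carbon-oxygen bond should still be incomplete. The forecaster reasoned that advanced hydrogen transfer and lagging heavy-atom reorganisation would balance out, and it judged the transition state to be central.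

Now the calculation, starting with the energies and then moving to the geometry.

A note on terms: unless something else is named, an energy here is an electronic energy at ωB97M-V/def2-TZVP on geometries from B3LYP-D3(BJ)/def2-SVP in the gas phase and a barrier is counted from the reactant at its lowest located minimum.

Across the whole step the calculation has a reaction energy of 17.4 kcal/mol in electronic energy between the separate, relaxed molecules of the two sides at ωB97M-V/def2-TZVP//B3LYP-D3(BJ)/def2-SVP in the gas phase.

The climb itself comes out as a 48.8 kcal/mol barrier in electronic energy above the reactant at its lowest located minimum at ωB97M-V/def2-TZVP//B3LYP-D3(BJ)/def2-SVP in the gas phase.

The blind forecast of 44.0 kcal/mol for the barrier in electronic energy above the reactant at its lowest located minimum at ωB97M-V/def2-TZVP//B3LYP-D3(BJ)/def2-SVP in the gas phase came out 4.8 kcal/mol too low.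

The optimised structure at the top has a single imaginary frequency of 1176i cm-1.

Next the hydrogen, taken one end at a time. On the carbon side the computed path has H6-C6 measuring 1.10 Å at the reactant end of the path and H6-C6 measuring 1.50 Å at the transition state.

The forecast of 1.40 Å for H6-C6 came out 0.10 Å too short, which counts as a hit.

The oxygen side shows H6-O5 measuring 0.98 Å at the product end of the path and H6-O5 measuring 1.15 Å at the transition state.

The forecast of 1.22 Å for H6-O5 came out 0.07 Å too long, which counts as a hit.

The remaining broken bond sits across the ring from the hydrogen, with C2-O3 measuring 1.42 Å at the reactant end of the path and C2-O3 measuring 1.77 Å at the transition state.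

Now the motion along the imaginary mode, bond by bond: of the stretching of the three forming and breaking bonds in the imaginary mode, H6-C6 makes up 54%; of the stretching of the three forming and breaking bonds in the imaginary mode, H6-O5 makes up 43%; of the stretching of the three forming and breaking bonds in the imaginary mode, C2-O3 makes up 3%.

Electronic structure comes next, with another note on terms: the charges are IAO charges and the bond orders are of Wiberg's kind, in the IAO basis, at B3LYP-D3(BJ)/def2-SVP.

The three bonds drawn as forming or breaking carry an H6-O5 bond order of 0.51 at the transition state, an H6-C6 bond order of 0.31 and a C2-O3 bond order of 0.53.

Around the rest of the ring stand a C6-C2 bond order of 1.25, an O3-C8 bond order of 1.45 and a C8-O5 bond order of 1.45.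

The bond order of C2-O3 at the transition state, 0.53, is larger than that of H6-C6, 0.31.

Charges go in pairs, reactant end beside transition state. The hydrogen pair is 0.20 e on H6 at the reactant end of the path and 0.31 e on H6 at the transition state.

The pair at the carbon with the cyano group is -0.30 e on C6 at the reactant end of the path and -0.41 e on C6 at the transition state.

The pair at the carbon with the trifluoromethyl group is 0.05 e on C2 at the reactant end of the path and 0.04 e on C2 at the transition state.

Last, the progress of each bond. H6-O5 has made 63% of its change in bond order, and H6-C6 has made 65% of its change in bond order.

For the carbon-oxygen bond, C2-O3 has made 44% of its change in bond order.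

H6-C6 and H6-O5 are about equally far along at the transition state, and at the transition state, C2-O3 is less advanced than H6-C6.

On average the three forming and breaking bonds stand at 57% of their change in bond order at the transition state.

As to the look of the transition state, the blind forecast that the transition state would be central holds: the transition state is central.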